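`Cl[C:7]1=[CH:4][CH:2]=[CH:5]CC1.O=[N+]([O-])[C:8]#[C:1]C(F)(F)F>>O=[N+]([O-])[C:8]1=[C:1](C(F)(F)F)[C@@:7]2(Cl)CC[C@@H:5]1[CH:2]=[CH:4]2`

`C[C:7]1=[CH:4][CH:2]=[CH:5]CC1.O=[N+]([O-])[C:8]#[C:1]C(F)(F)F>>C[C@:7]12CC[C@H:5]([CH:2]=[CH:4]1)[C:8]([N+](=O)[O-])=[C:1]2C(F)(F)F`

The two reactions drawn here belong to one class: read from left to right, each is a Diels-Alder reaction with an alkyne as the dienophile.

The chloro member carries a chlorine atom on C7 where the methyl member carries a methyl group, and nothing else differs between the two drawings. In each member the first molecule is a six-membered ring, a cyclohexadiene. Its double bonds are C7-C4 and C2-C5, the single bond C4-C2 joins them, and two methylene groups complete the ring between C5 and C7. C7 and C5 are the ends of the diene, and C5 carries a hydrogen atom. The second molecule is the same in both members: an alkyne with the triple bond C1-C8, a trifluoromethyl group on C1 and a nitro group on C8.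

In both members two bonds form, C7-C1 and C5-C8, and none breaks. C7-C4 and C2-C5 each drop to a single bond, C4-C2 rises to a double bond, and C1-C8 drops to a double bond. The changed group stands directly on C7, a reacting atom at one end of the new bond C7-C1.

Each product is a bicyclic diene with C7 and C5 as its bridgeheads. Three two-carbon bridges link them: the two methylene groups, the C4-C2 unit and the C1-C8 unit. The chlorine atom or the methyl group stays on bridgehead C7.

The energies at both levels rest on the geometries optimised at B3LYP-D3(BJ)/def2-SVP; a gap is called only where it is larger than 1.0 kcal/mol; the kind of energy and the medium stay the same throughout: electronic energy, in the gas phase; for either member a barrier is the height above the separated molecules.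

The chloro member comes to a barrier of 9.5 kcal/mol at M06-2X/def2-TZVP, the methyl member to one of 6.7 kcal/mol; the methyl member's is the lower by 2.8 kcal/mol.

The chloro member's barrier stands at 9.5 kcal/mol and the methyl member's at 6.8 kcal/mol at ωB97M-V/def2-TZVP; between the two lies a gap of 2.7 kcal/mol, the methyl member being the lower.

With the change of level the chloro member's barrier moves by 0.0 kcal/mol and the methyl member's by +0.1 kcal/mol; with its sign, as the methyl member's barrier less the chloro member's, the gap reads -2.8 kcal/mol and then -2.7 kcal/mol: a move of 0.1 kcal/mol.

Over 110 counted pairs, made of 154 reactions of this class, a barrier's move has a median size of 0.3 kcal/mol, a gap's move one of 0.2 kcal/mol, and eight of ten gaps move by no more than 0.3 kcal/mol; 68 of the pairs have a gap that is called at M06-2X/def2-TZVP: at ωB97M-V/def2-TZVP the order is kept in 65 of these, turned round in none and too close to call in 3; this pair is among those counted.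

For a further pair of this class, the gap at ωB97M-V/def2-TZVP is estimated as the gap at M06-2X/def2-TZVP, plus or minus 0.3 kcal/mol in eight cases of ten; a barrier by itself moves by 0.3 kcal/mol in the median, more than a gap (0.2 kcal/mol) but less than twice as far; none of these numbers says how accurate either level is.

Worked on this pair: a move of 0.1 kcal/mol, within the allowance of 0.3 kcal/mol; and the order stands: the lower barrier is the methyl member's at M06-2X/def2-TZVP and at ωB97M-V/def2-TZVP.

How often such an estimate holds was counted on some computed cases of the class; for further cases it may hold less often.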